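`CO[C:1](=[O:8])[CH-:7][N+:5]#[C:4]c1cccc(C#N)c1>>CO[c:1]1[o:8][c:4](-c2cccc(C#N)c2)[n:5][cH:7]1`

`CO[C:1](=[O:8])[CH-:7][N+:5]#[C:4]c1ccc(F)cc1>>CO[c:1]1[o:8][c:4](-c2ccc(F)cc2)[n:5][cH:7]1`

The two reactions drawn here belong to one class: read from left to right, each is a ring closure of a C-acyl nitrile ylide to an oxazole.

The single change between the two structures lies in the aryl ring bound to C4: the 3-cyanophenyl member carries a cyano group at the meta position of that ring, and the 4-fluorophenyl member carries a fluorine atom at its para position. The aryl ring sits directly on C4, an atom that gains a bond; the cyano group and the fluorine atom stand further off, on that ring. Each reactant is an open-chain nitrile ylide. C4 is joined by a triple bond to N5, which bears a formal positive charge, and N5 is joined to C7, a carbon with one hydrogen and a formal negative charge. C7 also bears a methyl ester group, whose carbonyl carbon is C1 and whose carbonyl oxygen is O8. In both reactions the new bond is C4-O8, which closes the ring, and no bond breaks. C1-O8 drops to a single bond, C7-C1 rises to a double bond, and C4-N5 goes from the triple bond of the reactant to a double bond in the ring. Each product is a neutral oxazole with a five-membered ring. Its ring runs through O8, C4, N5, C7 and C1, with the methoxy group on C1, the aryl ring on C4 and the hydrogen on C7.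

The barriers are given at B3LYP-D3(BJ)/def2-SVP, in the gas phase, all of them; the two barriers have the same kind of zero: the reactant at its lowest located minimum; no structure is optimised anew for the other kind of energy: geometries and harmonic frequencies are those of B3LYP-D3(BJ)/def2-SVP; which barrier is the lower is said only for gaps over 1.0 kcal/mol; the zero-point-corrected energy is the electronic energy plus the zero-point energy of the harmonic vibrations. In electronic energy the barrier is 6.0 kcal/mol for the 3-cyanophenyl member and 7.1 kcal/mol for the 4-fluorophenyl member; the gap is 1.1 kcal/mol, and the lower barrier is the 3-cyanophenyl member's. In the zero-point-corrected energy, the 3-cyanophenyl member has a barrier of 5.7 kcal/mol and the 4-fluorophenyl member one of 6.7 kcal/mol: 1.0 kcal/mol apart, and so too close to call. The barriers move by -0.3 kcal/mol for the 3-cyanophenyl member and by -0.4 kcal/mol for the 4-fluorophenyl member between electronic energy and the zero-point-corrected energy; the 4-fluorophenyl member's barrier less the 3-cyanophenyl member's makes a gap of +1.1 kcal/mol before the change and of +1.0 kcal/mol after, a move of 0.1 kcal/mol. Across 40 counted pairs of 41 reactions in this class, barriers move by 0.3 kcal/mol in the median, gaps by 0.1 kcal/mol, each taken without its sign; in eight of ten pairs the gap moves by 0.2 kcal/mol at most; of the 23 pairs whose gap is called in electronic energy, the order in the zero-point-corrected energy is the same in 19, the reverse in none and too close to call in 4; the class's count takes in this pair too. Should a further pair of this class come up, the gap in the zero-point-corrected energy is usually found within 0.2 kcal/mol of the gap in electronic energy; the barriers themselves move at least twice as far: 0.3 kcal/mol in the median against 0.1 kcal/mol; none of these numbers says how accurate the harmonic treatment is. The gap of this pair moves by 0.1 kcal/mol, which lies within the 0.2 kcal/mol that covers eight cases of ten; the order of the two is called in electronic energy and too close to call in the zero-point-corrected energy.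

How often such an estimate holds was counted on some computed cases of the class; for further cases it may hold less often.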